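The reactant end of the path holds the two partners of this reaction: `COC(=O)[C:9]#[N+:8][N-:7]C.C[C:1]#[C:3]C=O>>COC(=O)[c:9]1[n:8][n:7](C)[c:3](C=O)[c:1]1C`. The step drawn here, read from left to right, is a 1,3-dipolar cycloaddition of a nitrile imine to an alkyne. In the nitrile imine, N7 bears a methyl group and the formal negative charge. N8 next to it bears the formal positive charge and is joined by a triple bond to C9, which carries the methyl ester group. In the alkyne, a triple bond joins C1, which bears a methyl group, to C3, which bears the formyl group. C1 and C3 carry different groups, so the two ends of the alkyne are distinct as drawn.

Two bonds form, C9-C1 and N7-C3, and no bond is drawn as breaking. The molecule on the right has a five-membered ring with two neighbouring nitrogen atoms. Read around that ring from C9, the atoms are N8, N7, C3 and C1, and then C9 again. The ester group stays on C9, the methyl group on N7, the formyl group on C3 and the other methyl group on C1. C9-N8 and C1-C3, drawn as triple bonds on the left, stand as ring bonds on the right. The molecule on the right carries no formal charges.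

Unless something else is named, barriers are counted from the complex of the two partners and given in electronic energy, in the gas phase, at B3LYP-D3(BJ)/def2-SVP. The charges are IAO charges and the bond orders are of Wiberg's kind, in the IAO basis. The pairs to watch along the path are C9 with C1 and N7 with C3. In the calculation, 2% of the way along the stretch of the path in which the bonds change, the electronic energy at B3LYP-D3(BJ)/def2-SVP in the gas phase lies 6.0 kcal/mol above the complex of the two partners; C9-C1 measures 2.48 Å (bond order 0.11), N7-C3 measures 2.73 Å (0.04).

The next thing to locate on this path is its saddle point. Where does the transition state lie? The transition state comes at 18% of the stretch of the path in which the bonds change. The climb to it comes out as a barrier of 8.3 kcal/mol above the complex of the two partners, in electronic energy at B3LYP-D3(BJ)/def2-SVP in the gas phase. Beside it stands a barrier of 10.0 kcal/mol above the complex of the two partners, in electronic energy at ωB97M-V/def2-TZVP//B3LYP-D3(BJ)/def2-SVP in the gas phase. How far have the two forming bonds come at this saddle point? The two forming bonds have made 15% of their change in bond order at the transition state, on average: by that measure (under 40% early, over 60% late) it is early; where it lies on the way, in per cent of the stretch, is another measure.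

The path has a single stage. Within it, the two new bonds can still be compared with each other. Do C9-C1 and N7-C3 change together or one after the other? Along the path C9-C1 changes before N7-C3. By the calculation, C9-C1 reaches half of its change at 37% of the stretch of the path in which the bonds change, and N7-C3 reaches half of its change at 66% of that stretch.

The same atom pairs, C9 with C1 and N7 with C3, are now read once more. Then 98% of the way along the stretch of the path in which the bonds change, the electronic energy at B3LYP-D3(BJ)/def2-SVP in the gas phase lies 73.3 kcal/mol below the complex of the two partners; C9-C1 measures 1.45 Å (bond order 1.21), N7-C3 measures 1.48 Å (1.11). At 98% of that stretch the path is not yet at its end: the energy there lies 35.2 kcal/mol above the minimum at the product end of the path. The calculation gives a reaction energy that comes to -108.5 kcal/mol between the minima at the two ends of the path, in electronic energy at B3LYP-D3(BJ)/def2-SVP in the gas phase.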